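`c1cc2c(ccc(c2)C)n1-c1cc(C(=O)N2Cc3ccccc3C2)c(OC[CH:3]=[CH2:2])[c:9]c1O`

C3-C9 and C2-C3 are the two bonds to watch in `c1cc2c(ccc(c2)C)n1-c1cc(C(=O)N2Cc3ccccc3C2)c(OC[CH:3]=[CH2:2])[c:9]c1O>>c1cc(cc2ccn(c21)-c1cc(C(=O)N2Cc3ccccc3C2)c2[c:9](c1O)[C@@H:3]([CH2:2])CO2)C`. C3-C9 forms, and C2-C3 becomes single. Nothing in the drawing breaks outright. What happens here is an attack of an aryl radical on an allyl group that closes a five-membered ring.

C9 is the ring carbon carrying the unpaired electron. It stands between the ring carbon bearing the allyl oxygen and the ring carbon bearing the hydroxyl group. The oxygen tether joins the aryl ring to C3 through one methylene group. C3 is the inner alkene carbon and C2 the outer one, so attack at C3 leaves the unpaired electron on C2, a methylene end in the product. Elsewhere on the ring sit an amide, next to the allyl oxygen, and a methylindole, bonded through its nitrogen, next to the hydroxyl group. Neither group is bonded to C9 or C3.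

How close do C9 and C3 have to come at the transition state? Does the alkene bond stretch there, or does it keep its double-bond length? What is the barrier, and how far down does the step go?

The transition state has a C3-C9 length of 2.34 Å in the transition structure alongside a C2-C3 distance of 1.34 Å at the saddle point. The alkene bond on the two sides of the step comes out as a C2-C3 distance of 1.32 Å at the reactant end of the path and a C2-C3 distance of 1.48 Å at the path's end. The closed ring has C3-C9 measuring 1.51 Å at the product end of the path.

For the energies, barriers count from the minimum on the reactant side, as gas-phase free energy (Grimme's treatment of low modes, 298 K, 1 atm). A neural network potential named OrbMol v2 gave both energies and geometries. The step faces a 1.6 kcal/mol barrier. It comes with a reaction energy of -35.0 kcal/mol from one end of the path to the other. The barrier belongs to one starting conformer. The potential was fitted to ωB97M-V in def2-TZVPD.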